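Student: What happens, bond by bond, when this little ring falls apart, and how high is the hill?

Start with what the drawing tells you. The reactant `[O:9]1[CH:3]=[CH:2][O:4][NH:1]1` is a ring of five atoms. N1 carries one hydrogen and is bonded to two oxygens, O4 and O9. O4 is joined to C2, O9 is joined to C3, and the two carbons, each with one hydrogen, share a double bond. No other groups hang on the ring. The products are `[CH:3]#[CH:2]` and `[O-:9][NH+:1]=[O:4]`. Comparing the two sides, C2-O4 breaks and C3-O9 breaks. Nothing new is joined and the hydrogen stays on N1. The two carbons leave as one fragment, and O9, N1 and O4 leave as the other, drawn with formal charges on nitrogen and on O9.

Someone who saw only these drawings made a forecast, and its reasoning is worth hearing. The forecaster reasoned that the two sides of the ring are alike, each carbon having one hydrogen and one oxygen bound to the same nitrogen. It reasoned that neither carbon-oxygen bond should therefore trail the other, so the two were expected to stretch together. The path would then run in a single stage with no intermediate. On the energy, the forecaster thought that ordinary sigma bonds are given up for a charged three-atom fragment of high energy, so the fragmentation should cost a lot. The forecaster argued that the barrier should be the reverse barrier plus that reaction energy. The forecaster concluded that a costly step of this kind should have a late transition state, one that would look like the products.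

Now walk along the computed path. Two conventions are needed for that. For the energies, unless something else is named, an energy here is an electronic energy at B3LYP-D3(BJ)/def2-SVP in the gas phase, and a barrier is counted from the minimum at the reactant end of the path. For the bonds, by bond order is meant the Wiberg bond order in the IAO basis, by charge the IAO charge.

Look at the two carbon-oxygen bonds near the reactant end: at 2% of the stretch of the path in which the bonds change the electronic energy at B3LYP-D3(BJ)/def2-SVP in the gas phase is 8.9 kcal/mol above the minimum at the reactant end of the path, with C2-O4 at 1.50 Å (bond order 0.95), C3-O9 at 1.50 Å (0.95).

What to look for next is the top of the hill and where it stands on the path. In the calculation, the transition state lies at 48% of the stretch of the path in which the bonds change. On that position, the blind forecast that the transition state would be late does not hold: judged by how far the bond changes have come, the transition state is central.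

How high is the top? The path itself shows a barrier in electronic energy above the minimum at the reactant end of the path at B3LYP-D3(BJ)/def2-SVP in the gas phase that comes to 49.0 kcal/mol. With the energy redone on the same geometries one finds a barrier in electronic energy above the minimum at the reactant end of the path at ωB97M-V/def2-TZVP//B3LYP-D3(BJ)/def2-SVP in the gas phase that comes to 56.3 kcal/mol. As for the height, the blind forecast of 52.0 kcal/mol for the barrier in electronic energy above the minimum at the reactant end of the path at B3LYP-D3(BJ)/def2-SVP in the gas phase lies 3.0 kcal/mol over the calculated value.

Next, keep an eye on both breaking bonds side by side. C3-O9 and C2-O4 are about equally far along at the transition state. Regarding the sequence of the two bonds: the blind forecast that the two bonds would change together along the path holds: along the path C3-O9 and C2-O4 change together. The forecast that the path would run in one stage holds: along the path the bonds change in one stage.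

Finally, go to the product end and look once again at the same two contacts between the fragments: at 99% of the stretch of the path in which the bonds change the electronic energy at B3LYP-D3(BJ)/def2-SVP in the gas phase is 29.1 kcal/mol above the minimum at the reactant end of the path, with C2-O4 at 2.42 Å (bond order 0.06), C3-O9 at 2.42 Å (0.06).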